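I start with what is drawn. The reactant is `C[C:5](=[CH2:3])[NH:9][N:6]=[O:2]`. C5 carries a methyl group, a methylene end C3 through a double bond, and the nitrogen N9. N9 bears one hydrogen and is joined to N6, and N6 is double-bonded to O2. The chain runs C3, C5, N9, N6, O2. The two ends of that chain are C3 and O2.

The product is `C[C-:5]1[CH2:3][O:2][N:6]=[NH+:9]1`. One new bond, C3-O2, forms. So the chain becomes a ring of five atoms. C5-C3 drops to a single bond. N6-O2 drops to a single bond. N6-N9 rises to a double bond. The drawing puts a negative formal charge on C5 and a positive one on N9. No bond breaks.

What would one expect from that alone? The forecaster reasoned that a product with separated charges, with no surroundings to steady them, should lie high above the neutral open chain. It reasoned that the charge separation would build steadily as the ends come closer. The saddle point should therefore look like the ring, late on the path. The forecaster pictured one smooth bond formation and expected no resting place on the way. It thought that the barrier would stand somewhat above the cost of making the ring.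

Now I walk the path. I need conventions for that. For the energies, the level is B3LYP-D3(BJ)/def2-SVP in the gas phase and the energies are given in electronic energy, unless something else is named; a barrier is counted from the minimum at the reactant end of the path. For the bonds, bond orders are Wiberg bond orders in the IAO basis.

I look at the gap between the methylene end and the oxygen where the bond changes start. In the calculation, at 3% of the stretch of the path in which the bonds change the electronic energy at B3LYP-D3(BJ)/def2-SVP in the gas phase is 16.3 kcal/mol above the minimum at the reactant end of the path, with C3-O2 at 2.30 Å (bond order 0.12).

Where does the top of the path stand? I commit to asking that next. By the computed path, the transition state comes at 63% of the stretch of the path in which the bonds change. On the position, the blind forecast that the transition state would be late holds: judged by how far the bond changes have come, the transition state is late.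

How high is the top? The saddle point means a 41.5 kcal/mol barrier in electronic energy above the minimum at the reactant end of the path at B3LYP-D3(BJ)/def2-SVP in the gas phase. A second functional on the same geometry gives a 44.7 kcal/mol barrier in electronic energy above the minimum at the reactant end of the path at ωB97M-V/def2-TZVP//B3LYP-D3(BJ)/def2-SVP in the gas phase. As to the height, the blind forecast of 38.0 kcal/mol for the barrier in electronic energy above the minimum at the reactant end of the path at B3LYP-D3(BJ)/def2-SVP in the gas phase was 3.5 kcal/mol too low.

Is there any pause on the way? The blind forecast that the path would run in one stage holds: the path has a single stage.

I finish at the far end and look at the closed ring and its new carbon-oxygen bond. There, at 100% of the stretch of the path in which the bonds change the electronic energy at B3LYP-D3(BJ)/def2-SVP in the gas phase is 30.5 kcal/mol above the minimum at the reactant end of the path, with C3-O2 at 1.50 Å (bond order 0.91).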